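B: What does this step cost?

A: Take it as drawn: `CCn1c(c2sccc2nc1N[CH2:5]C)=O.c1ccc2c(C(=O)[N:2]([O:4])C2=O)c1>>c1(c2c(nc(n1CC)N[CH:5]C)ccs2)=O.c12c(C(=O)[N:2](C2=O)[OH:4])cccc1`

B: Which bonds change?

A: H5-O4 forms and C5-H5 breaks. Read left to right, the step is a hydrogen atom transfer to the phthalimide N-oxyl radical.

B: What sits around C5?

A: A methyl group, a second hydrogen and the amine nitrogen, and that nitrogen is bonded to the fused ring system of the substrate. The substrate carries another ethyl group on a ring nitrogen, and that one bears no label.

B: And around O4?

A: O4 is the radical centre of the phthalimide oxyl. Its one bond goes to N2, and N2 stands between two carbonyl groups. In the products C5 holds the unpaired electron and O4 carries the former H5.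

B: N2-O4 is drawn single on both sides. Does its length change at all?

A: The calculation finds an N2-O4 length of 1.25 Å at the reactant end, N2-O4 measuring 1.32 Å at the saddle point and N2-O4 measuring 1.36 Å at the product end.

B: Now the atoms that move. How long are H5-O4 and C5-H5 at the transition state?

A: The transition state shows lengths of 1.24 Å for H5-O4 and 1.30 Å for C5-H5 at the transition state.

B: Against what do I read those?

A: Beside those stand C5-H5 measuring 1.09 Å at the start of the path and H5-O4 measuring 0.98 Å at the product end.

B: So what does the step cost?

A: For the energies, gas-phase free energy (low modes treated after Grimme, at 298 K and 1 atm) is meant, counted from the two partners' complex. A neural network potential named OrbMol v2 yielded energies and coordinates. The potential was fitted to ωB97M-V with def2-TZVPD. The electronic energies were corrected by a small network taught on related steps at the potential's target DFT level. The calculation returns a 19.6 kcal/mol barrier. The start is one located arrangement of the partners, in one conformer, which need not be the lowest.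

B: And where do the products lie?

A: This step carries an energy change of 11.0 kcal/mol between the minima at either end, where the products remain together as one complex. Thermal terms stem from the uncorrected potential.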